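I see a chair and a boat drawn for the same sulfide: how do the two paths compare?

Take it one step at a time, and begin with the molecule as drawn, `CN(C)C(=O)[C:9]([S:3][CH2:2][CH:7]=[CH2:1])=[CH2:6]`. C9 carries three things: the dimethylamide group, the sulfur S3, and a double bond to the methylene end C6. On its other side S3 holds an allyl group. C2 is the methylene bound to sulfur, C7 comes next, and C7 is double-bonded to the methylene end C1. The dimethylamide group is the only substituent on any of these atoms, and it stands on C9.

The change as drawn is `CN(C)C(=O)[C:9]([S:3][CH2:2][CH:7]=[CH2:1])=[CH2:6]>>CN(C)C(=O)[C:9](=[S:3])[CH2:6][CH2:1][CH:7]=[CH2:2]`. C6-C1 forms and S3-C2 breaks. C9-S3 rises to a double bond, and C2-C7 rises to a double bond. C6-C9 drops to a single bond, and C7-C1 drops to a single bond. Walk around the atoms once: start at C6, go through C9, S3, C2 and C7 to C1, and the new bond closes a ring of six atoms at the transition state.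

Where, then, is the fork? Both paths make and break the very same bonds, and both end in `C=CCCC(=S)C(=O)N(C)C`. They differ by name and shape alone. At the saddle point these six atoms lie roughly as in the chair form of cyclohexane on one path and as in its boat form on the other.

Before any numbers, consider a blind forecast made from the structures alone. The forecaster expected that the chair path would have the lower barrier. It reasoned that a chair would keep the two three-atom fragments staggered. It argued that a boat would suffer from an unfavourable interaction across the ring. The forecaster thought that the dimethylamide group would not discriminate between the two shapes. It reasoned that the long bonds to sulfur would narrow the gap compared with an all-carbon case, and it expected that a clear gap would remain.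

Barriers are counted from the reactant at its lowest located minimum; unless something else is named they are given in electronic energy, in the gas phase, at ωB97M-V/def2-TZVP//B3LYP-D3(BJ)/def2-SVP. Turning to the order of the two paths, the blind forecast that the chair path would have the lower barrier holds: the barrier in electronic energy above the reactant at its lowest located minimum at ωB97M-V/def2-TZVP//B3LYP-D3(BJ)/def2-SVP in the gas phase on the boat path, 29.6 kcal/mol, is higher than that on the chair path, 22.9 kcal/mol. The blind forecast of 4.0 kcal/mol for the gap by which the chair path would lie below the other, both barriers taken in electronic energy above the reactant at its lowest located minimum at ωB97M-V/def2-TZVP//B3LYP-D3(BJ)/def2-SVP in the gas phase, came out 2.7 kcal/mol too small. In the calculation, the barrier in electronic energy above the reactant at its lowest located minimum at ωB97M-V/def2-TZVP//B3LYP-D3(BJ)/def2-SVP in the gas phase of the chair path lies 6.7 kcal/mol below that of the boat path. The chair path is favoured over the boat path, of the paths computed.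

Now follow each path to its saddle point, and let us fix one term for that walk. By bond order is meant the Wiberg bond order in the IAO basis, at B3LYP-D3(BJ)/def2-SVP. The optimised boat structure has C6-C1 at 2.20 Å and S3-C2 at 2.41 Å at the boat transition state, and the two forming and breaking bonds have made 48% of their change in bond order on average. The optimised chair structure has C6-C1 at 2.11 Å and S3-C2 at 2.33 Å at the chair transition state, and the two forming and breaking bonds have made 48% of their change in bond order on average. Placing the two shares beside each other, the mean share of their change in bond order that the two forming and breaking bonds have made at the boat transition state, 48%, and that at the chair transition state, 48%, are about the same. The transition state is central in both paths. As for synchronicity, the synchronicity at the boat transition state, 0.81, is smaller than that at the chair transition state, 0.93.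

The end point of both paths deserves a look as well. For the two sides of the reaction, the reaction energy in electronic energy between the separate, relaxed molecules of the two sides at ωB97M-V/def2-TZVP//B3LYP-D3(BJ)/def2-SVP in the gas phase on the boat path, -2.9 kcal/mol, and that on the chair path, -2.9 kcal/mol, are about the same. A further pair of barriers comes from the level of the geometries: the barrier in electronic energy above the reactant at its lowest located minimum at B3LYP-D3(BJ)/def2-SVP in the gas phase on the boat path, 21.7 kcal/mol, is higher than that on the chair path, 15.9 kcal/mol.

Back to the two saddle points, bond by bond. For the forming bond, C6-C1 at the chair transition state, 2.11 Å, is shorter than that bond at the boat transition state, 2.20 Å. For the breaking bond, S3-C2 at the boat transition state, 2.41 Å, is longer than that bond at the chair transition state, 2.33 Å.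

And the C6-C1 distance at the transition state: does it go along with the barrier?

In this pair the lower barrier in electronic energy above the reactant at its lowest located minimum at ωB97M-V/def2-TZVP//B3LYP-D3(BJ)/def2-SVP in the gas phase goes with the shorter C6-C1 distance at the transition state.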